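Every bond survives this step, and the methoxy group, the cyclohexylmethyl arm on the indole nitrogen and the fused piperazine and pyrrolidine rings all come through intact: `COc1cccc2c1n(CC1CCCCC1)c[c:2]2[C:6](=[O:4])[N:5]1[CH2:1][C@H]2CCCN2C[CH2:3]1`.

The step is a turn around the bond from carbon to nitrogen of a tertiary amide.

On one end of the moving bond, C6 carries O4 and the indole carbon C2, which belongs to the five-membered ring. On the other end, N5 carries two methylene carbons of the piperazine ring. C1 leads to the ring-fusion stereocentre, while C3 leads through a further methylene to the pyrrolidine nitrogen.

Both geometries and energies rest on OrbMol v2 (a neural network potential).

The drawing leaves a few things open. Which ring carbon sits beside O4 at each end? How far does the moving bond stretch at the top, and what happens to the shape at N5? Does the indole stand still meanwhile? How tall is the climb, and do the two ends differ in energy?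

Start with the sides. C1 and C3 trade places: C1 is on the side of O4 at the outset, C3 at the finish. At the top C1 and C3 straddle the carbonyl plane and lean toward O4. Two torsions track the swing. At the top the torsion O4-C6-N5-C3 comes to 60°; it is about 145° at the outset and about 5° at the finish. The torsion O4-C6-N5-C1 reads -61° at the top, against about -5° at the outset and about -145° at the finish.

Now the bonds and the nitrogen. C6-N5 is 1.45 Å at the top, against 1.38 Å at the outset and 1.38 Å at the finish. At the top the angle sum at N5 comes to about 330°; it is 354° at the outset and 353° at the finish. At the top C6-O4 is 1.21 Å; it is 1.22 Å at the outset and 1.22 Å at the finish.

Then the indole side. C6-C2 passes from 1.48 Å at the outset to 1.45 Å at the top and to 1.48 Å at the finish. A turn about C2-C6 comes with the motion.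

Energies come last.

The scale is gas-phase electronic energy, from the first minimum, if nothing else is said.

The whole swing costs a climb of 7.9 kcal/mol in electronic energy to the saddle point, and the thermal treatment gives a free energy barrier of 8.4 kcal/mol at 298 K (low modes treated after Grimme).

A single initial conformer underlies the barrier.

As for the two ends, the end minus the start is 0.0 kcal/mol in electronic energy, too little to call one the lower.

Just one of the two ways over the top was computed.

The free energy of the step at 298 K comes to 0.2 kcal/mol.

The potential stands in for ωB97M-V/def2-TZVPD.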